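Start with the groups in `c1ccc([C:4]#[N+:1][S-:6])cc1.CO/[CH:9]=[CH:2]/C>>CO[C@H:9]1[C:4](c2ccccc2)=[N:1][S:6][C@@H:2]1C`. The phenyl ring sits on C4, N1 stands next to it, and the terminal sulfur S6 hangs on N1 with a formal negative charge. On the alkene, C9 carries the methoxy group and C2 carries the methyl group. C4-C9 forms, S6-C2 forms, C4-N1 drops to a double bond, and C9-C2 drops to a single bond. The product is `CO[C@H]1C(c2ccccc2)=NS[C@@H]1C`, with a five-membered ring that holds one nitrogen and one sulfur.

As drawn, from left to right, this step is a 1,3-dipolar cycloaddition of a nitrile sulfide to an alkene.

The forecaster judged the nitrile sulfide to be a high-energy, reactive dipole. The forecaster reasoned that its electrophilic carbon C4 would pair more naturally with C2, the nucleophilic end of the alkene. It reasoned that joining C4 to C9 would be the less favoured orientation. The barrier was expected to sit somewhat above that of the other orientation, and the reactive dipole should still keep it in check. The forecaster expected a strongly exothermic step from the loss of the unstable dipole and the gain of a strong carbon-carbon bond plus a carbon-sulfur bond.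

How high is the saddle point? One convention for these notes: what follows is electronic energy at ωB97M-V/def2-TZVP on geometries from B3LYP-D3(BJ)/def2-SVP in the gas phase, with each barrier counted from the separated molecules, wherever nothing else is named. The calculation places the saddle point at a 13.2 kcal/mol barrier in electronic energy above the separated molecules at ωB97M-V/def2-TZVP//B3LYP-D3(BJ)/def2-SVP in the gas phase. The blind forecast of 14.0 kcal/mol for the barrier in electronic energy above the separated molecules at ωB97M-V/def2-TZVP//B3LYP-D3(BJ)/def2-SVP in the gas phase lies 0.8 kcal/mol over the calculated value and counts as a hit.

Now the zero of the count. The two partners can also sit together in a complex, and that minimum gives a second starting point. This second zero brings a 20.3 kcal/mol barrier in electronic energy above the complex of the two partners at ωB97M-V/def2-TZVP//B3LYP-D3(BJ)/def2-SVP in the gas phase. For the gap between the two zeros, counted from the complex of the two partners the barrier in electronic energy at B3LYP-D3(BJ)/def2-SVP in the gas phase is 9.4 kcal/mol higher than counted from the separated molecules. The depth of the complex is no sharp number here: in a double-zeta basis close partners borrow each other's basis functions, and that lowers both the complex and the transition state by a few kcal/mol against the separated molecules.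

Next, keep the structures and swap the method. With the saddle point and the minima on both sides kept as optimised at B3LYP-D3(BJ)/def2-SVP, the barrier in electronic energy above the separated molecules in the gas phase comes to 7.9 kcal/mol at B3LYP-D3(BJ)/def2-SVP, 8.3 kcal/mol at B3LYP-D3(BJ)/6-31G(d), 12.5 kcal/mol at M06-2X/6-31G(d) and 13.2 kcal/mol at ωB97M-V/def2-TZVP. Taking the first of the two shifts, set against B3LYP-D3(BJ)/def2-SVP, B3LYP-D3(BJ)/6-31G(d)//B3LYP-D3(BJ)/def2-SVP moves the barrier, counted from the separated molecules, by 0.4 kcal/mol: the two values count as about the same; both barriers are in electronic energy in the gas phase. The other one is plainer to state: set against B3LYP-D3(BJ)/def2-SVP, M06-2X/6-31G(d)//B3LYP-D3(BJ)/def2-SVP raises the barrier, counted from the separated molecules, by 4.6 kcal/mol; both barriers are in electronic energy in the gas phase.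

Last, where the step leads. The path closes with a reaction energy of -41.2 kcal/mol in electronic energy between the minima at the two ends of the path at ωB97M-V/def2-TZVP//B3LYP-D3(BJ)/def2-SVP in the gas phase. The geometry's own method gives a reaction energy of -31.0 kcal/mol in electronic energy between the minima at the two ends of the path at B3LYP-D3(BJ)/def2-SVP in the gas phase. The two sides as separate molecules give a reaction energy of -48.4 kcal/mol in electronic energy between the separate, relaxed molecules of the two sides at ωB97M-V/def2-TZVP//B3LYP-D3(BJ)/def2-SVP in the gas phase. The blind forecast of -48.0 kcal/mol for the reaction energy in electronic energy between the separate, relaxed molecules of the two sides at ωB97M-V/def2-TZVP//B3LYP-D3(BJ)/def2-SVP in the gas phase lies 0.4 kcal/mol over the calculated value and counts as a hit.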